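`CC/[CH:5]=[S+:7]/[O-:8].COC(=O)C[C:4]#[CH:3]`

The two reactions differ in one group, the one on C5. The ethyl member is drawn here: `CC/[CH:5]=[S+:7]/[O-:8].COC(=O)C[C:4]#[CH:3]>>CC[C@H:5]1[S:7][O:8][CH:3]=[C:4]1CC(=O)OC`. The cyanomethyl member keeps the same alkyne, `C#CCC(=O)OC`, and its other reactant is `N#CC/[CH:5]=[S+:7]/[O-:8]`, with a cyanomethyl group on C5 where the ethyl group stood. Its cyano group is attached one carbon away from C5.

Where does this group sit relative to the bonds that change? In the drawing, C5-C4 forms, O8-C3 forms, C3-C4 drops from a triple to a double bond, and C5-S7 drops to a single bond. The new ring holds five atoms: C5, S7, O8, C3 and C4. The varied group sits directly on an atom that gains a bond.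

Three questions are open. How high is the barrier in each member? How far has each new bond come at the transition state? Where does the step end?

The barrier comes up for settling now. Unless the sentence names something else, read every energy as electronic energy at ωB97M-V/def2-TZVP on geometries from B3LYP-D3(BJ)/def2-SVP in the gas phase and every barrier as measured from the separated molecules. Set side by side, going from the cyanomethyl member to the ethyl member raises the barrier in electronic energy above the separated molecules at ωB97M-V/def2-TZVP//B3LYP-D3(BJ)/def2-SVP in the gas phase by 2.9 kcal/mol, from 18.9 kcal/mol to 21.8 kcal/mol.

Next come the transition states, taken one member at a time. By bond order is meant the Wiberg bond order in the IAO basis, by charge the IAO charge, at B3LYP-D3(BJ)/def2-SVP. The group stands on C5, and the bond to ask about is C5-C4. How far has it come, set beside O8-C3? In the calculation, at the transition state of the ethyl member, C5-C4 and O8-C3 are about equally far along. Turning to the cyanomethyl group on C5, C5-C4 and O8-C3 are about equally far along at the transition state of the cyanomethyl member.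

Where on the path do these saddle points lie? For this pair, the transition state is early in both members.

What of the two new bonds and the four atoms that carry them, when one member is laid over the other? At this point of the path, the two members are about the same in the share of its change in bond order that C5-C4 has made, the share of its change in bond order that O8-C3 has made, the charge on C5, the charge on O8, the charge on C4 and the charge on C3, all at the transition state.

Where does the step end? The ring closes to `CC[C@H]1SOC=C1CC(=O)OC` in the ethyl member and to `COC(=O)CC1=COS[C@@H]1CC#N` in the cyanomethyl member. Across the whole step, the reaction energy in electronic energy between the separate, relaxed molecules of the two sides at ωB97M-V/def2-TZVP//B3LYP-D3(BJ)/def2-SVP in the gas phase for the ethyl member, -53.6 kcal/mol, is higher than that for the cyanomethyl member, -58.7 kcal/mol.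

A last comparison of the two barriers remains: the barrier in electronic energy above the separated molecules at B3LYP-D3(BJ)/def2-SVP in the gas phase for the ethyl member, 11.0 kcal/mol, is higher than that for the cyanomethyl member, 7.3 kcal/mol.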